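A: Start from the bonds. In `C[C:6](=O)[O:2][CH2:9][O:4]O` the new bond C6-O4 forms, and two bonds break, C6-O2 and C9-O4. C9-O2 rises to a double bond. What leaves is `[O:2]=[CH2:9]`, and what stays is `C[C:6](=O)[O:4]O`.

B: So the acetyl carbon C6 changes its oxygen partner. It gives up O2 and takes O4, the oxygen that carries the hydroxyl group.

A: Yes. And the methylene carbon C9 stands between the two oxygens in the reactant. It keeps O2 and gives up O4.

B: Which atoms take part at the saddle point?

A: C6, O2, C9 and O4. At the saddle point the reacting atoms form a ring of four atoms.

B: Where do the geometries come from?

A: The saddle point and the minima on both sides of it were optimised at B3LYP-D3(BJ)/def2-SVP, in the gas phase. Every other level is a single point on those structures.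

B: Then the open questions are these. How high is the barrier at the geometry's own level? What does each of the other levels do to it? And what does the step cost between its two ends?

A: A convention before any energy: the level is B3LYP-D3(BJ)/def2-SVP in the gas phase and the energies are given in electronic energy, unless something else is named; a barrier is counted from the minimum at the reactant end of the path.

B: Begin with the shifts. Take the level that keeps the same basis set.

A: For that one, in electronic energy in the gas phase, the change from B3LYP-D3(BJ)/def2-SVP to B3LYP/def2-SVP//B3LYP-D3(BJ)/def2-SVP moves the barrier, counted from the minimum at the reactant end of the path, by 1.0 kcal/mol, which counts as about the same.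

B: Now the two levels with the other basis set.

A: For the one of these, in electronic energy in the gas phase, the change from B3LYP-D3(BJ)/def2-SVP to M06-2X/def2-TZVP//B3LYP-D3(BJ)/def2-SVP raises the barrier, counted from the minimum at the reactant end of the path, by 3.8 kcal/mol.

B: And for the other?

A: There, in electronic energy in the gas phase, the change from B3LYP-D3(BJ)/def2-SVP to ωB97M-V/def2-TZVP//B3LYP-D3(BJ)/def2-SVP moves the barrier, counted from the minimum at the reactant end of the path, by 0.4 kcal/mol, which counts as about the same.

B: Now the barriers themselves, in the same order of levels.

A: For this four-atom exchange, with the saddle point and the minima on both sides kept as optimised at B3LYP-D3(BJ)/def2-SVP, the barrier in electronic energy above the minimum at the reactant end of the path in the gas phase comes to 54.5 kcal/mol at B3LYP-D3(BJ)/def2-SVP, 55.4 kcal/mol at B3LYP/def2-SVP, 58.3 kcal/mol at M06-2X/def2-TZVP and 54.8 kcal/mol at ωB97M-V/def2-TZVP.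

B: That leaves the two ends of the path. What separates the reactant minimum from the minimum holding the two products?

A: The calculation finds a reaction energy of 13.6 kcal/mol in electronic energy between the minima at the two ends of the path at B3LYP-D3(BJ)/def2-SVP in the gas phase.

B: And on the same structures, at the level with the same basis set?

A: That single point yields a reaction energy of 13.3 kcal/mol in electronic energy between the minima at the two ends of the path at B3LYP/def2-SVP//B3LYP-D3(BJ)/def2-SVP in the gas phase.

B: Then the remaining pair.

A: The third level in our order comes to a reaction energy of 15.4 kcal/mol in electronic energy between the minima at the two ends of the path at M06-2X/def2-TZVP//B3LYP-D3(BJ)/def2-SVP in the gas phase.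

B: And the fourth?

A: For it the computed value is a reaction energy of 13.1 kcal/mol in electronic energy between the minima at the two ends of the path at ωB97M-V/def2-TZVP//B3LYP-D3(BJ)/def2-SVP in the gas phase.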